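`C[O:7][CH:2](C)[C:8](N)(O)[CH2:5]N`

How far is the barrier of this step corrected, and what margin do I keep on a further step like it?

Begin with the ring of four atoms at the saddle point in which the bonds change: three carbons, C2, C5 and C8, and one oxygen, O7. The reaction as drawn is `C[O:7][CH:2](C)[C:8](N)(O)[CH2:5]N>>C[O:7][C:8](N)(O)[CH:2](C)[CH2:5]N`. This step is classed by the bonds that change in it: a carbon-carbon bond forms, a carbon-oxygen bond forms, a carbon-carbon bond breaks and a carbon-oxygen bond breaks; the other members are steps that start from one molecule, taken from two public data sets and computed anew, that share this pattern. The sorting looks at the changing bonds and at which of them share an atom, at nothing beyond in the molecule; the members hold up to 10 non-hydrogen atoms.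

Read the reactant along its open chain. C2 bears one hydrogen, a methyl group and the methoxy oxygen O7, and it is bonded to C8. O7 links C2 to a methyl carbon. C8 bears no hydrogen: it holds an amino group, a hydroxyl group, C2 and C5. C5 is a methylene carbon carrying a second amino group, with C8 as its one carbon neighbour. C2-O7 breaks, and C8-C5 breaks as well; C2-C5 forms, and C8-O7 forms. The product has the methoxy group on C8, beside the amino and hydroxyl groups, and the methylene carbon C5 on C2, beside the hydrogen and the methyl group.

In this class one molecule passes through the saddle point; its barriers here are measured from the minimum at the reactant end of the path, at B3LYP-D3(BJ)/def2-SVP, gas phase, on that level's own geometries and harmonic frequencies. The energy that vibrations keep at absolute zero, the zero-point energy, differs between starting point and saddle point: that difference is added to the electronic barrier. This step has an electronic barrier of 76.5 kcal/mol; with zero-point energy it stands at 71.3 kcal/mol: a correction of -5.2 kcal/mol. The class is counted over 92 steps: their median correction is -4.3 kcal/mol, and four in five of them fall between -5.2 kcal/mol and -3.1 kcal/mol; the step told here lies at the lower end of that range. For a further step of the class: its electronic barrier less 4.3 kcal/mol, margin 1.2 kcal/mol: enough in at least four of five counted steps. On this step the rule predicts 72.2 kcal/mol, the calculation finds 71.3 kcal/mol, 0.9 kcal/mol away, inside the margin. On the same geometries the more reliable ωB97M-V/def2-TZVP gives this step an electronic barrier of 86.3 kcal/mol.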